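How high is the barrier when this ring folds out of its starting shape? Start with the drawing: `[C@H](O)([CH2:3][N:4]1[CH2:5][CH2:2][CH:7]([S:1]c2ccccc2)[CH2:6][CH2:8]1)COc1cccc2ccccc21`. The ring is a piperidine, and its moving part runs C8-C6-C7-C2-C5-N4, with the N4-C8 bond closing the loop. C5 and C8 flank N4, C2 and C6 flank C7, and all four are plain methylenes. The substituents sit at opposite ends of the ring. S1 on C7 is a thioether sulfur carrying a phenyl ring. C3 on N4 begins the side chain: a methylene, then a stereocentre bearing a hydroxyl group, then a further methylene and an ether oxygen on a naphthalene. None of that chain belongs to the moving part.

The step is a piperidine ring passing out of its chair. No bond forms or breaks here, and start and end are drawn alike, which leaves the whole story in the shape. The drawing leaves some questions open. Which way do the ring's substituents point at the start? What shape does the ring reach? How far does the puckering go, and does the geometry at N4 change along the way? Does the end lie above the start?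

Behind both geometries and energies stands the neural network potential OrbMol v2. Now the shape at each point.

The chair is the one in which S1 on C7 is equatorial and C3 on N4 is axial. The ring sets out as a chair and finishes as a boat-like form. The ring's puckering amplitude moves from 0.55 Å through 0.56 Å at the transition state to 0.70 Å. In the chair the sum of the three bond angles at N4 is about 335°, at the transition state 341°, in the boat-like form about 340°.

The potential stands in for ωB97M-V with def2-TZVPD. Now the energies along this path.

Barriers start from the starting form, as gas-phase electronic energy. The ring crosses a saddle point 9.7 kcal/mol above the start. The barrier comes from a single starting conformer. The end lies 7.3 kcal/mol above the start. Seen from the boat-like form, the same crossing is a barrier of 2.4 kcal/mol for the way back.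

A note on the starting point for later: a chair with an axial group need not be the lower of the ring's two chairs. Other ways out of this chair, and the other chair, were not computed.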